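I start with the drawing, `CC(C)(N)[CH:6]([OH:5])[CH:1]=[O:4]>>CC(C)(N)[C:6](=[O:5])[CH2:1][OH:4]`. C6 carries a hydrogen, H6, and a hydroxyl group, O5-H5. Next to it sits the aldehyde carbon C1 with its carbonyl oxygen O4. On the other side of C6 hangs a carbon with two methyl groups and an amino group. That carbon keeps all its bonds. I set it aside.

Now the bookkeeping. C6-H6 breaks and C1-H6 forms. That moves a hydrogen from one carbon to its neighbour. O5-H5 breaks and O4-H5 forms. That moves the hydroxyl hydrogen from one oxygen to the other. C6-O5 rises to a double bond. C1-O4 drops to a single bond. The reactant `CC(C)(N)C(O)C=O` becomes `CC(C)(N)C(=O)CO`. The reacting atoms form a ring of six atoms at the transition state.

What would one guess from the structures alone? The forecaster reasoned that a proton passing between two oxygens should be cheap. It reasoned that H5 nearing O4 would make C1 a better taker of hydride, and that O5 would push density toward C6-H6. The forecaster therefore expected O4-H5 to change before C6-H6. From that order it expected a path in two stages over a single saddle. The forecaster thought that a hydride shift between neighbouring carbons, with no acid or base to help, should be costly. It judged the two isomers to be close in energy, so the transition state should be central.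

Now I walk the path. I need conventions before any number. On energies: what follows is electronic energy at B3LYP-D3(BJ)/def2-SVP in the gas phase wherever nothing else is named, with each barrier counted from the minimum at the reactant end of the path. On bonding: the bond orders are of Wiberg's kind, in the IAO basis and the charges are IAO charges.

I stop on the climb and look at all four bonds to hydrogen. There, 22% into the stretch of the path in which the bonds change, the electronic energy at B3LYP-D3(BJ)/def2-SVP in the gas phase stands at 22.4 kcal/mol above the minimum at the reactant end of the path; C1-H6 is 1.63 Å long (bond order 0.13), O4-H5 is 1.70 Å long (0.12), C6-H6 is 1.21 Å long (0.71), O5-H5 is 0.99 Å long (0.74).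

Next question: where is the top, and how high is it? In the calculation, the transition state lies at 53% of the stretch of the path in which the bonds change. On its position, the blind forecast that the transition state would be central holds: judged by how far the bond changes have come, the transition state is central. The height comes out as a 39.2 kcal/mol barrier in electronic energy above the minimum at the reactant end of the path at B3LYP-D3(BJ)/def2-SVP in the gas phase. A second functional on the same geometry gives a 41.5 kcal/mol barrier in electronic energy above the minimum at the reactant end of the path at ωB97M-V/def2-TZVP//B3LYP-D3(BJ)/def2-SVP in the gas phase. The blind forecast of 42.0 kcal/mol for the barrier in electronic energy above the minimum at the reactant end of the path at B3LYP-D3(BJ)/def2-SVP in the gas phase was 2.8 kcal/mol too high.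

Which hydrogen is moving at the top? I compare the carbon side with the oxygen side. In the computed saddle point, at the transition state, C6-H6 is further along than O4-H5. The two oxygen-hydrogen bonds I check against each other: along the path O5-H5 and O4-H5 change together. I want the marks for both sides. For the carbon that gives up H6, C6-H6 is half changed at 42% of the stretch of the path in which the bonds change. For the oxygen that takes H5, O4-H5 is half changed at 69% of that stretch. Turning to the sequence: the blind forecast that O4-H5 would change before C6-H6 along the path does not hold: along the path C6-H6 changes before O4-H5. As to the number of stages, the forecast that the path would run in two stages does not hold: the path runs in one stage.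

One stop remains, near the product end. I look at the same four bonds again and at the energy still left. At this point, 98% into the stretch of the path in which the bonds change, the electronic energy at B3LYP-D3(BJ)/def2-SVP in the gas phase stands at 4.5 kcal/mol above the minimum at the reactant end of the path; C1-H6 is 1.13 Å long (bond order 0.87), O4-H5 is 0.98 Å long (0.75), C6-H6 is 1.95 Å long (0.03), O5-H5 is 1.66 Å long (0.11).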